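Notes to self on this one, structures before anything else. In the reactant `CC[C:1]1=[C:9](Cl)[CH2:4][N:7]=[N:6][CH2:2]1` an ethyl group sits on C1 and a chlorine sits on C9, and these two carbons share the ring's carbon-carbon double bond. C4 and C2 are plain methylene carbons, each with two hydrogens and no substituent of its own. C4 stands next to the chlorine-bearing C9, and C2 stands next to the ethyl-bearing C1. N6 and N7 carry no substituent either and are joined by a double bond. Each nitrogen has one ring carbon as its other neighbour: N7 has C4 and N6 has C2. Going round the ring gives C1, C9, C4, N7, N6, C2 and back to C1, so six atoms, four carbons and two nitrogens.

The whole step, labelled: `CC[C:1]1=[C:9](Cl)[CH2:4][N:7]=[N:6][CH2:2]1>>CC[C:1]([C:9](Cl)=[CH2:4])=[CH2:2].[N:7]#[N:6]`.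

The step drawn here, read from left to right, is a retro-Diels-Alder loss of dinitrogen from a 3,6-dihydropyridazine to a diene.

Now the bookkeeping, bond by bond. Two bonds break, C4-N7 and C2-N6. These are the two ring bonds from carbon to nitrogen, so the ring opens and the two nitrogens leave as `[N:7]#[N:6]`. Between N6 and N7, the double bond of the reactant becomes the triple bond of that small product. On the carbon side, C4-C9 rises to a double bond and C1-C2 rises to a double bond, while C9-C1 drops to a single bond. The four carbons C4, C9, C1 and C2 stay linked as a chain, and that chain is the diene `[CH2:4]=[C:9](Cl)[C:1](=[CH2:2])CC`. Its two methylene ends are the former ring carbons C4 and C2, each still with its two hydrogens. The chlorine stays on C9 and the ethyl group stays on C1, so these two groups sit on the inner carbons of the diene, at the two ends of C9-C1. No bond to the chlorine changes, no bond within the ethyl group changes, and no hydrogen moves. One reactant goes in and two products come out, and the whole change is confined to the six ring atoms.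

Energies are electronic, at B3LYP-D3(BJ)/def2-SVP in the gas phase, counted from the minimum at the reactant end of the path; how far a bond has come means the share made of its change in Wiberg bond order between the path's two ends.

11.2 kcal/mol is the barrier, -31.0 kcal/mol the reaction energy.

The saddle point has C4-N7 at 1.83 Å (bond order 0.58) and C2-N6 at 1.84 Å (bond order 0.58).

There the two breaking bonds have come 40% of their way on the mean; in its class, 274 steps computed alike, the median is 38% and eight of ten lie between 35% and 41%: this step lies at the upper edge of that span, within a point of its end.

Halved at the median of their reaction energies, -31.5 kcal/mol, these steps show a median of 38% at the saddle points of the more downhill half and of 39% in the other half: within a point of each other: in this class the two halves do not part; this step is of the less downhill half.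

Three classes computed alike, in the order of their median reaction energies, each with that median and with the median of how far the bonds have come at its saddle points: this step's class, 274 steps: -31.5 kcal/mol, 38%; a six-electron ring closure of a dienylketene to a cyclohexa-2,4-dienone, 94 steps: -28.2 kcal/mol, 28%; a [2+2] cycloreversion of a beta-lactam to an alkene and an isocyanate, 34 steps: +13.8 kcal/mol, 66%.

Within 3 points of the median of this step's class: there lie eight of ten or more of its steps, and so much a next step of the class has to allow for. On the same geometries the more reliable ωB97M-V/def2-TZVP gives this step a reaction energy of -36.2 kcal/mol. At ωB97M-V/def2-TZVP the median reaction energy for this step's class would be about -36 kcal/mol in place of -31.5 kcal/mol.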